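`C[C:7]1(C)[CH2:8][C:5](=O)[N:1]1c1ccc([N+](=O)[O-])cc1`

On the four-membered ring of this lactam, N1 bears a benzene ring with a nitro group para to the nitrogen, C5 bears the carbonyl oxygen, C7 bears two methyl groups, and C8 is a methylene carbon with two hydrogens. The ring runs from N1 to C5, on to C8, on to C7 and back to N1, which places the carbonyl carbon between the nitrogen and the methylene carbon. C5 and C7 carry no hydrogen. The reaction as drawn is `C[C:7]1(C)[CH2:8][C:5](=O)[N:1]1c1ccc([N+](=O)[O-])cc1>>C[C:7](C)=[CH2:8].O=[N+]([O-])c1ccc([N:1]=[C:5]=O)cc1`. As drawn, from left to right, this step is a [2+2] cycloreversion of a beta-lactam to an alkene and an isocyanate. One molecule is on the left and two are on the right. C8-C5 breaks. C7-N1 breaks. These two bonds lie on opposite sides of the ring and share no atom. C8-C7 rises to a double bond. N1-C5 rises to a double bond. The new double bond between C7 and C8 belongs to the alkene `[CH2:8]=[C:7](C)C`, in which C8 is a methylene end. The new double bond between N1 and C5 belongs to the isocyanate `O=[C:5]=[N:1]c1ccc([N+](=O)[O-])cc1`, in which C5 is double-bonded to both nitrogen and oxygen and N1 has the nitrophenyl ring as its one remaining single-bonded neighbour. B3LYP-D3(BJ)/def2-SVP, gas phase, for energies, geometries and harmonic frequencies alike; in this class one molecule passes through the saddle point, and both barriers count from the reactant at its lowest located minimum. No vibration is ever at rest; what all of them keep at absolute zero is the zero-point energy, and its change enters the barrier. -3.4 kcal/mol: that is the correction of this step, whose barrier is 46.5 kcal/mol in electronic energy and 43.1 kcal/mol with zero-point energy. In the 46 steps counted for this class the median correction is -3.3 kcal/mol, four in five from -3.5 kcal/mol to -2.5 kcal/mol; this step's correction lies inside that range. Taking 3.3 kcal/mol off the electronic barrier of each of these steps gave the one with zero-point energy to within 0.8 kcal/mol in at least four cases in five: the margin to keep. Here: 43.2 kcal/mol with the median correction, 43.1 kcal/mol by the calculation: 0.1 kcal/mol apart, inside the margin.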